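A: Here is the step: `[Ni:5](<-[P:2](C(C)(C)C)(C(C)(C)C)C)([Cl:1])[CH2:3][CH2:6]c1cc2c(cc1C)/C(C(N2)=O)=N/NC(N)=S>>[NiH:5]<-1([Cl:1])(<-[CH:6](=[CH2:3]1)c1cc2NC(=O)/C(=N\NC(N)=S)c2cc1C)<-[P:2](C(C)(C)C)(C(C)(C)C)C`. As the drawing has it, Ni5-H6 forms while C6-H6 breaks; C6 joins Ni5 as part of the bound alkene.

B: The drawing shows a beta-hydride elimination at nickel. What sits on the metal?

A: At the start Ni5 bears di-tert-butylmethylphosphine and chloride. It is not drawn, but at the start H6 and C6 are already held by Ni5, an agostic contact. C6 also carries the aryl ring, which bears a methyl group and is fused to the lactam ring with its hydrazone arm.

B: The coordinates and energies rest on a neural network potential, OrbMol v2. What did the forecast rest on?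

A: The forecaster had the drawing, the kind of step, the method and a note on the starting form, but no number. The forecaster reasoned that the agostic start had already stretched the carbon-hydrogen bond and paid for much of the reorganisation, with that contact occupying the vacant site on an electron-poor nickel centre. It saw that no ligand had to leave, and that H6 only had to slide from C6 onto Ni5 while C3 and C6 rotated into a side-on olefin. It judged that the phosphine opposite C3 weakened that metal-carbon bond a little, helping C3 slip sideways, and that the hydride would land opposite the weak donor chloride instead of opposite phosphorus. It added that chloride lent some electron density to the metal and kept the agostic contact from growing very tight. It took the aryl ring on C6 to conjugate with the forming double bond and ease the cleavage, while the remote hydrazone and lactam hardly mattered. It therefore settled on a small barrier, paid mostly in lost agostic stabilisation and ring twisting, with a saddle whose hydride was almost fully formed.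

B: What did the calculation find?

A: All three points were computed with paired spins, as a singlet. OrbMol v2 imitates ωB97M-V/def2-TZVPD, and a small network taught at that level on similar steps corrected the electronic energies. At the start C3 stands across Ni5 from P2, at the end the former H6 from Cl1; forms with the ligands rearranged were left out.

B: And the energies?

A: Barriers count from the first minimum, in gas-phase electronic energy, unless noted. The step has a 2.5 kcal/mol barrier in electronic energy. The barrier rests on one initial conformer. It also carries an activation barrier of 2.7 kcal/mol in free energy (298 K, one atmosphere, low modes after Grimme). Thermal terms were taken from the potential without the correction.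

B: How do the ends compare?

A: End minus start is 0.4 kcal/mol in electronic energy, too little to call one the lower. In free energy at 298 K the end lies at 1.2 kcal/mol against the start. One barrier of the step, forward or back, lies near the method's error. The electronic energies hold no zero-point energy, while a hydrogen moves in this step.

B: What of the forecast barrier?

A: On the barrier in electronic energy the forecaster named 5.0 kcal/mol, which is 2.5 kcal/mol too high.

B: And the geometry?

A: In the starting form C6-H6 reads 1.23 Å. In the starting form Ni5-C6 comes to 2.11 Å. In the starting form Ni5-C3 is 1.88 Å, at the top of the barrier 2.01 Å. Ni5-P2 is 2.27 Å in the starting form, 2.20 Å at the top of the barrier and 2.15 Å in the final form. C3-C6 runs from 1.47 Å through 1.39 Å at the top of the barrier to 1.36 Å. In the starting form Ni5-Cl1 is 2.17 Å, at the top of the barrier 2.22 Å, in the final form 2.24 Å. At the top of the barrier the angle P2-Ni5-H6 comes to 81°; it is 89° in the starting form and 74° in the final form. No length is given for C6-H6 at the saddle, where the method is less sure. In the starting form Ni5-H6 is 1.60 Å, at the top of the barrier 1.44 Å, in the final form 1.44 Å. The forecast of 1.46 Å for Ni5-H6 in the transition state came out 0.02 Å too long.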